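Question: how does the addition of `CC(=O)C#[N+][O-]` to `C/C=C/OC` run, how high is its barrier, and what does its transition state look like?

On seeing the structures, the forecaster thought of a three-atom unit adding across a double bond in one event. The drawn reaction is `CC(=O)[C:7]#[N+:3][O-:1].CO/[CH:8]=[CH:4]/C>>CO[C@@H:8]1[O:1][N:3]=[C:7](C(C)=O)[C@H:4]1C`. Read off the structures, C7-C4 forms and O1-C8 forms, and the product holds a ring of five atoms that contains O1, N3, C7, C4 and C8. An acetyl group sits on C7, a methoxy group on C8 and a methyl group on C4. To fix the names, partner A is `CC(=O)[C:7]#[N+:3][O-:1]`, which bears O1, N3 and C7, and partner B is `C/[CH:4]=[CH:8]/OC`, which bears C4 and C8.

The forecaster reasoned that the acetyl group would pull electron density away from C7 and make that carbon electrophilic. It reasoned that the methoxy group would push density into the alkene, and that this density would gather on C4. From this pairing the forecaster expected the carbon-carbon contact to be the shorter of the two at the saddle point, and it expected the carbon-oxygen contact to be still long there. The forecaster argued that an electron-poor three-atom unit and an electron-rich alkene should have a small orbital gap. The barrier should therefore lie below that of an unactivated alkene, in the forecaster's view. It counted that barrier from the complex of the two molecules, which it expected to lie somewhat below the separated ones. The transition state should come early on the path, the forecaster concluded.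

Now to the calculation, beginning with geometry. The optimised saddle point, where the reacting atoms form a ring of five atoms, has C7-C4 at 2.26 Å at the transition state. On this carbon-carbon distance, the forecast of 2.12 Å for C7-C4 was 0.14 Å too short, which counts as a hit. The other contact of the ring appears as O1-C8 at 2.81 Å. The forecast of 2.52 Å for O1-C8 was 0.29 Å too short. For reference, the finished ring has C7-C4 at 1.51 Å at the product end of the path and O1-C8 at 1.46 Å.

The next question is how far the bonding has come at that point. A word on terms: by bond order is meant the Wiberg bond order in the IAO basis, by charge the IAO charge, at B3LYP-D3(BJ)/def2-SVP. In the computed structure C7-C4 has covered 24% of the way to its product bond order at the transition state, and O1-C8 has covered 11% of the way to its product bond order. Besides, on average the two forming bonds stand at 17% of their change in bond order. Concerning the place of the saddle point on the path, the blind forecast that the transition state would be early holds: the transition state is early. As for the sequence, along the path O1-C8 lags behind C7-C4, and along the path the bonds change in one stage.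

The frontier orbitals come next: the gap from the HOMO of partner B to the LUMO of partner A at B3LYP-D3(BJ)/def2-SVP, 3.5 eV, is smaller than the gap from the HOMO of partner A to the LUMO of partner B at B3LYP-D3(BJ)/def2-SVP, 8.5 eV. Electron density moves accordingly, and partner A has taken up 0.15 e of charge at the transition state.

Last comes the energy. The convention is this: what follows is electronic energy at ωB97M-V/def2-TZVP on geometries from B3LYP-D3(BJ)/def2-SVP in the gas phase wherever nothing else is named, with each barrier counted from the complex of the two partners. The ring closure ends with a reaction energy in electronic energy between the minima at the two ends of the path at ωB97M-V/def2-TZVP//B3LYP-D3(BJ)/def2-SVP in the gas phase that comes to -53.5 kcal/mol. Among the other functionals, one single point yields a 10.4 kcal/mol barrier in electronic energy above the complex of the two partners at B3LYP-D3(BJ)/def2-TZVP//B3LYP-D3(BJ)/def2-SVP in the gas phase. Another yields a 13.8 kcal/mol barrier in electronic energy above the complex of the two partners at M06-2X/6-311+G(d,p)//B3LYP-D3(BJ)/def2-SVP in the gas phase. The reference calculation arrives at a 13.6 kcal/mol barrier in electronic energy above the complex of the two partners at ωB97M-V/def2-TZVP//B3LYP-D3(BJ)/def2-SVP in the gas phase. Set against that number, the blind forecast of 11.0 kcal/mol for the barrier in electronic energy above the complex of the two partners at ωB97M-V/def2-TZVP//B3LYP-D3(BJ)/def2-SVP in the gas phase was 2.6 kcal/mol too low.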